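`O=[C:7]1[CH2:2][C@@H:5](Cl)[CH2:4]1`

How far along its path does the saddle point of this step lie, and how does that position go with the reaction energy, inside the class of the step and from class to class?

As drawn, a chlorine atom sits on C5, an oxygen atom is double-bonded to C7, and C2 and C4 are methylene groups that carry hydrogen alone. The whole step reads `O=[C:7]1[CH2:2][C@@H:5](Cl)[CH2:4]1>>O=[C:7]=[CH2:2].Cl[CH:5]=[CH2:4]`. As drawn, from left to right, this step is a [2+2] cycloreversion of a cyclobutanone to a ketene and an alkene.

The ring of the cyclobutanone `O=[C:7]1[CH2:2][CH:5](Cl)[CH2:4]1` holds four carbon atoms, in the sequence C7, C2, C5, C4 and back to C7. C7 is the carbonyl carbon, and its two ring neighbours are C2 and C4. C5 stands across the ring from C7 and bears the chlorine atom and one hydrogen. The carbon with the chlorine atom and the carbonyl carbon are thus bonded to the same two methylene groups.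

Two bonds of the ring break: C2-C5 and C4-C7. These two bonds share no atom, so the ring comes apart into two fragments of two carbon atoms each. Each ring atom loses one ring bond and keeps the other. The two breaking bonds differ as drawn: C2-C5 joins a methylene carbon to the carbon that bears chlorine, and C4-C7 joins a methylene carbon to the carbonyl carbon.

One fragment holds C7 and C2. There C2-C7 rises to a double bond, and the fragment is the ketene `[CH2:2]=[C:7]=O`, with C2 as its methylene end. The other fragment holds C5 and C4. There C5-C4 rises to a double bond, and the fragment is the alkene `[CH2:4]=[CH:5]Cl`, with C4 as its methylene end. As drawn, no hydrogen moves, the oxygen atom stays on C7, and the chlorine atom stays on C5.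

The path was followed from the saddle point down to both ends. What remains to ask is how high the saddle point stands, how far the two breaking bonds have come there, and which of them is further along.

Energies are electronic, at B3LYP-D3(BJ)/def2-SVP in the gas phase, counted from the minimum at the reactant end of the path; how far a bond has come means the share made of its change in Wiberg bond order between the path's two ends. 51.4 kcal/mol up to the saddle point, +22.7 kcal/mol from end to end of the path. The saddle point in numbers: C2-C5 2.58 Å (bond order 0.30) and C4-C7 1.70 Å (bond order 0.67). There the two breaking bonds have come 50% of their way on the mean; in its class, 32 steps computed alike, the median is 52% and eight of ten lie between 49% and 56%: this step lies at the lower edge of that span. Cut in two at their median reaction energy, +22.7 kcal/mol, these steps part so: the less uphill half has its saddle points at a median of 51%, the other half at 52%: in this class the two halves do not part clearly; this step is of the less uphill half. Taken class by class, 87 classes computed alike: the classes' saddle points lie at a median of 27% in the third with the most downhill median reaction energies (-107.9 kcal/mol to -31.5 kcal/mol), 39% in the middle third, 51% in the third at the uphill end (-9.5 kcal/mol to +39.7 kcal/mol); this step's class, at +22.7 kcal/mol, belongs to the last third; for related steps textbooks know this direction, the more downhill the earlier the saddle point, as the Hammond postulate. Over the steps of this step's class the bond in C2-C5's place is the further along at the saddle point in 97 of every 100, the one in C4-C7's place in 0; in 3 the two are level or no call can be made; in this step C2-C5 is the further along.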